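Student: When somebody quotes "the barrier" for this cycloaddition, which number do they mean?

Tutor: Start with the structures, `Cl[C:9]1=[CH:8]C[CH:6]=[CH:5]1` and `N#C/[CH:4]=[CH:2]/Cl`. The five-membered ring holds a four-carbon chain of two double bonds, from C8 through C9 and C5 to C6, and C9 bears a chlorine. The alkene C2-C4 bears a chlorine on C2 and a cyano group on C4, on opposite sides of the double bond. In the product `N#C[C@H:4]1[C@@H:6]2C[C@@H:8]([C:9](Cl)=[CH:5]2)[C@@H:2]1Cl`, C8-C2 forms and C6-C4 forms. C9-C5 rises to a double bond, while C8-C9, C5-C6 and C2-C4 each drop to a single bond. At the transition state the reacting atoms form a ring of six atoms, in the endo shape.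

A forecaster who saw only these structures reasoned as follows. The forecaster argued that the ring already fixes its two double bonds in the arrangement needed, so no cost of reshaping was expected. It reasoned that the cyano group should speed the addition, and that the chlorine on the alkene should change little. The chlorine on C9 was expected to weaken the ring's donor character and to push the barrier somewhat above that of the unsubstituted pair. For the reaction energy, the forecaster reasoned that trading two pi bonds for two sigma bonds should release a good deal of energy.

Now an energy is needed, and with it a convention: what follows is electronic energy at ωB97M-V/def2-TZVP on geometries from B3LYP-D3(BJ)/def2-SVP in the gas phase wherever nothing else is named, with each barrier counted from the separated molecules. For this saddle point the calculation gives a barrier of 15.2 kcal/mol in electronic energy above the separated molecules at ωB97M-V/def2-TZVP//B3LYP-D3(BJ)/def2-SVP in the gas phase. The blind forecast of 17.0 kcal/mol for the barrier in electronic energy above the separated molecules at ωB97M-V/def2-TZVP//B3LYP-D3(BJ)/def2-SVP in the gas phase came out 1.8 kcal/mol too high, which counts as a hit. On the energy of the product side, the blind forecast of -30.0 kcal/mol for the reaction energy in electronic energy between the separate, relaxed molecules of the two sides at ωB97M-V/def2-TZVP//B3LYP-D3(BJ)/def2-SVP in the gas phase came out 3.1 kcal/mol too high.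

That is one number among several for the same saddle point. With the structures kept fixed, on the geometries optimised at B3LYP-D3(BJ)/def2-SVP, the saddle point's and those of the minima on both sides, the barrier in electronic energy above the separated molecules in the gas phase comes to 9.3 kcal/mol at B3LYP-D3(BJ)/def2-SVP, 11.8 kcal/mol at M06-2X/6-31G(d), 10.3 kcal/mol at PBE0-D3(BJ)/def2-TZVP, 13.6 kcal/mol at ωB97X-D/def2-SVP and 15.2 kcal/mol at ωB97M-V/def2-TZVP. Against the geometry's own level, in electronic energy in the gas phase, the change from B3LYP-D3(BJ)/def2-SVP to PBE0-D3(BJ)/def2-TZVP//B3LYP-D3(BJ)/def2-SVP moves the barrier, counted from the separated molecules, by 1.0 kcal/mol, which counts as about the same. Next, in electronic energy in the gas phase, the change from B3LYP-D3(BJ)/def2-SVP to M06-2X/6-31G(d)//B3LYP-D3(BJ)/def2-SVP raises the barrier, counted from the separated molecules, by 2.5 kcal/mol. Then, in electronic energy in the gas phase, the change from B3LYP-D3(BJ)/def2-SVP to ωB97X-D/def2-SVP//B3LYP-D3(BJ)/def2-SVP raises the barrier, counted from the separated molecules, by 4.4 kcal/mol.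

The medium is the remaining setting. For acetonitrile, going from the gas phase to the SMD (solvation model based on density) continuum model of acetonitrile at B3LYP-D3(BJ)/def2-SVP, in electronic energy, moves the barrier, counted from the separated molecules, by 0.3 kcal/mol, which counts as about the same. For toluene, going from the gas phase to the SMD (solvation model based on density) continuum model of toluene at B3LYP-D3(BJ)/def2-SVP, in electronic energy, moves the barrier, counted from the separated molecules, by 0.9 kcal/mol, which counts as about the same.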